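For `CS/[CH:7]=[CH:6]/[CH:8]=[CH2:5].Fc1cccc([CH:2]=[O:4])c1>>CS[C@H:7]1[CH:6]=[CH:8][CH2:5][C@H:2](c2cccc(F)c2)[O:4]1`, how high is the barrier, and how far does that number differ from level to level?

Two bonds have to be made: C5-C2 forms and C7-O4 forms. The drawn structures show no sigma bond that has to be broken outright. C2-O4 drops to a single bond, as do C5-C8 and C6-C7, while C8-C6 rises to a double bond. The step drawn here, read from left to right, is a hetero-Diels-Alder reaction of a diene with a heterodienophile. C5 is the methylene end of the diene, and C7, at the other end, carries the sulfur with its methyl group. C2 is the aldehyde carbon that bears the fluorinated benzene ring, and O4 is its oxygen. C5 is joined to C2 and C7 to O4, so a six-membered ring closes, and it contains one oxygen and one carbon-carbon double bond, between C6 and C8.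

The saddle point and the minima on both sides were optimised at B3LYP-D3(BJ)/def2-SVP in the gas phase. At that saddle point the reacting atoms form a ring of six atoms, and the transition state is exo. Every other level is a single point on these structures. Two questions are open. What barrier does each level give? How far does each stand from the value at the level of the geometry?

For the energies that come next, unless something else is named, barriers are counted from the separated molecules and given in electronic energy, in the gas phase, at B3LYP-D3(BJ)/def2-SVP. The geometry's own level gives a 17.9 kcal/mol barrier in electronic energy above the separated molecules at B3LYP-D3(BJ)/def2-SVP in the gas phase. The first single point comes to a 26.8 kcal/mol barrier in electronic energy above the separated molecules at B3LYP/6-31G(d)//B3LYP-D3(BJ)/def2-SVP in the gas phase. Next in line stands a 22.6 kcal/mol barrier in electronic energy above the separated molecules at M06-2X/def2-TZVP//B3LYP-D3(BJ)/def2-SVP in the gas phase. The third single point yields a 20.8 kcal/mol barrier in electronic energy above the separated molecules at ωB97X-D/def2-SVP//B3LYP-D3(BJ)/def2-SVP in the gas phase.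

Now the energy of the product against the two starting molecules, in the same order of levels. The geometry's own level gives a -25.3 kcal/mol reaction energy in electronic energy between the separate, relaxed molecules of the two sides at B3LYP-D3(BJ)/def2-SVP in the gas phase. The first single point comes to a -16.6 kcal/mol reaction energy in electronic energy between the separate, relaxed molecules of the two sides at B3LYP/6-31G(d)//B3LYP-D3(BJ)/def2-SVP in the gas phase. The second yields a -26.5 kcal/mol reaction energy in electronic energy between the separate, relaxed molecules of the two sides at M06-2X/def2-TZVP//B3LYP-D3(BJ)/def2-SVP in the gas phase. The third ends the series with a -31.3 kcal/mol reaction energy in electronic energy between the separate, relaxed molecules of the two sides at ωB97X-D/def2-SVP//B3LYP-D3(BJ)/def2-SVP in the gas phase.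

That leaves the second question, the distance of each barrier from the value at the geometry's own level. For the first single point, in electronic energy in the gas phase, the change from B3LYP-D3(BJ)/def2-SVP to B3LYP/6-31G(d)//B3LYP-D3(BJ)/def2-SVP raises the barrier, counted from the separated molecules, by 8.9 kcal/mol. Turning to the second, in electronic energy in the gas phase, the change from B3LYP-D3(BJ)/def2-SVP to M06-2X/def2-TZVP//B3LYP-D3(BJ)/def2-SVP raises the barrier, counted from the separated molecules, by 4.7 kcal/mol. And for the third, in electronic energy in the gas phase, the change from B3LYP-D3(BJ)/def2-SVP to ωB97X-D/def2-SVP//B3LYP-D3(BJ)/def2-SVP raises the barrier, counted from the separated molecules, by 2.9 kcal/mol.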